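Notes to self on a pair of hydroxyl shifts. The hydroxy member is `C=[C:8]([OH:5])[C:3](O)=[C:6](N)N>>C=[C:8]=[C:3](O)[C:6](N)(N)[OH:5]` and the methyl member is `C=[C:8]([OH:5])[C:3](C)=[C:6](N)N>>C=[C:8]=[C:3](C)[C:6](N)(N)[OH:5]`. Reading the drawings: O5 is the oxygen of a hydroxyl group on C8, and C8 also carries a terminal methylene group. C6 bears two amino groups. C3 stands between C8 and C6, bonded to both. Between reactant and product, C6-O5 forms and C8-O5 breaks. C3-C6 drops to a single bond and C3-C8 rises to a double bond, so the product is an allene with C8 as its middle carbon. The reacting atoms O5, C8, C3 and C6 make a ring of four at the saddle point.

The one change is the group on C3: hydroxy in one member, methyl in the other. C3 gains and loses no bond to O5. It is the neighbour of both carbons that do.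

What would one expect from the structures alone? The forecaster pictured a carbon frame that would become electron-deficient at the saddle point, with negative charge on the migrating oxygen. The forecaster reasoned that a pi-donating group on C3 would steady that deficiency and would ease the release of O5 from C8, which is probably mistaken, since C3 is the middle carbon of an allyl-type unit and resonance puts such a deficiency on the end carbons, C6 and C8. It reasoned that hydroxy should donate considerably better than methyl. The forecaster thought that the hydrogen of the hydroxy group on C3 could also turn toward O5 or the amino groups at the saddle point. The hydroxy member was expected to have the lower barrier, by a moderate margin.

Conventions for the energies: the level is B3LYP-D3/TZVP in the gas phase and the energies are given in electronic energy, unless something else is named; a barrier is counted from the reactant as the data set optimised it on its own. The energies are the RGD1 data set's own, at B3LYP-D3/TZVP; the set assigned each saddle point to its reaction with a trained classifier and reports no path followed from any of them at a DFT level; bond orders and charges are ours, at B3LYP-D3(BJ)/def2-SVP on the data set's geometries.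

On which member sits where: the blind forecast that the hydroxy member would have the lower barrier does not hold: the barrier in electronic energy at B3LYP-D3/TZVP in the gas phase (above the reactant as the data set optimised it on its own) for the methyl member, 62.8 kcal/mol, is lower than that for the hydroxy member, 67.6 kcal/mol. The calculation gives the difference directly: the barrier in electronic energy at B3LYP-D3/TZVP in the gas phase (above the reactant as the data set optimised it on its own) of the hydroxy member lies 4.8 kcal/mol above that of the methyl member. On the size of the gap: the blind forecast of 3.0 kcal/mol for the gap by which the hydroxy member would lie below the other, both barriers taken in electronic energy at B3LYP-D3/TZVP in the gas phase (above the reactant as the data set optimised it on its own), came out 7.8 kcal/mol too large.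

Now the two saddle points, bond by bond. A note on terms: charges are IAO charges and bond orders are Wiberg bond orders in the IAO basis, at B3LYP-D3(BJ)/def2-SVP on the data set's geometries. The breaking bond C8-O5 has one of its atoms, C8, bonded to C3, the carbon with the changed group. For that bond and two of the charges the calculation gives: the two members are about the same in the C8-O5 distance, the charge on C6 and the charge on O5, all at the transition state. For the forming bond the calculation gives a difference: C6-O5 at the transition state of the hydroxy member, 2.16 Å, is longer than that bond at the transition state of the methyl member, 2.09 Å. Within the hydroxy member, C6-O5 at the transition state of the hydroxy member, 2.16 Å, is longer than C8-O5, 1.93 Å, and at the transition state of the hydroxy member, C8-O5 is further along than C6-O5. Within the methyl member, C6-O5 at the transition state of the methyl member, 2.09 Å, is longer than C8-O5, 1.93 Å. On position, the transition state is central in both members.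

One charge differs according to the calculation: the charge on C8 at the transition state of the methyl member, 0.16 e, is more positive than that at the transition state of the hydroxy member, 0.08 e. For the product side the calculation gives this: the reaction energy in electronic energy at B3LYP-D3/TZVP in the gas phase (between the molecules of the two sides, each as the data set optimised it on its own) for the hydroxy member, 21.6 kcal/mol, is lower than that for the methyl member, 23.4 kcal/mol.

Which saddle-point distance goes with the barrier in this pair?

In this pair the lower barrier in electronic energy at B3LYP-D3/TZVP in the gas phase goes with the shorter C6-O5 distance at the transition state.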